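`[CH3:1][OH:3].CC(C)(c1ccccc1F)[CH:7]=[O:8]>>[CH2:1]=[O:3].CC(C)(c1ccccc1F)[CH2:7][OH:8]`

`[CH3:1][OH:3].CC(C)(c1cccc(Cl)c1)[CH:7]=[O:8]>>[CH2:1]=[O:3].CC(C)(c1cccc(Cl)c1)[CH2:7][OH:8]`

The two reactions shown share their class: either one, taken from left to right as drawn, is an uncatalysed transfer of two hydrogens from an alcohol to a carbonyl group.

The single change between the two structures is the halogen-bearing ring: the 2-fluorophenyl member carries a 2-fluorophenyl group where the 3-chlorophenyl member carries a 3-chlorophenyl group. On the left-hand side of each reaction stand methanol and an aldehyde, whose carbon C7 is double-bonded to O8 and joined to a carbon holding two methyl groups and the ring. On the right-hand side stand formaldehyde, with C1 double-bonded to O3, and the alcohol made from that aldehyde. For both reactions the bond changes are the same. The right-hand side has two bonds that the left-hand side lacks: H1-C7 forms, and H3-O8 forms. Two bonds are gone: H1-C1 breaks, and O3-H3 breaks. C1-O3 rises to a double bond, and C7-O8 drops to a single bond. On both sides, the ring stands on the carbon next to C7, and the changed group is further off from the atoms whose bonds change. In the 2-fluorophenyl member the fluorine is on the ring carbon adjacent to the one bonded to that carbon; in the 3-chlorophenyl member one ring carbon lies between those two positions and the chlorine.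

Reactants and products keep the structures optimised at B3LYP-D3(BJ)/def2-SVP, at whichever level their energy is computed; the four reaction energies are electronic energies, computed for the gas phase; lower means more negative or less positive, and a lower member is named only where the two differ by more than 1.0 kcal/mol; either member's reaction energy is a difference between the separate, relaxed molecules of the two sides: right-hand side less left-hand side.

For the reaction energy at B3LYP-D3(BJ)/def2-SVP the calculation returns 3.3 kcal/mol for the 2-fluorophenyl member and 4.2 kcal/mol for the 3-chlorophenyl member: a difference of 0.9 kcal/mol, too close to call.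

The 2-fluorophenyl member's reaction energy at B3LYP-D3(BJ)/def2-TZVP amounts to 4.3 kcal/mol, the 3-chlorophenyl member's to 5.4 kcal/mol; the two differ by 1.1 kcal/mol, with the 2-fluorophenyl member the lower.

On paper, the 3-chlorophenyl member's reaction forwards and the 2-fluorophenyl member's backwards add up to an exchange, whose energy is the 3-chlorophenyl member's reaction energy less the 2-fluorophenyl member's.

On going from B3LYP-D3(BJ)/def2-SVP to B3LYP-D3(BJ)/def2-TZVP the reaction energy of the 2-fluorophenyl member shifts by +1.0 kcal/mol, the one of the 3-chlorophenyl member by +1.2 kcal/mol; with its sign, the difference is +0.9 kcal/mol before and +1.1 kcal/mol after the change, 0.2 kcal/mol apart.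

Within the class (249 counted pairs from 225 reactions), the median shift of a reaction energy is 1.0 kcal/mol in size, the median change of a difference 0.4 kcal/mol; eight in ten differences change by 0.8 kcal/mol or less; of 157 pairs with a lower member at B3LYP-D3(BJ)/def2-SVP, that member is still the lower at B3LYP-D3(BJ)/def2-TZVP in 146, the other one in none, and the call is too close in 11; this pair was itself counted.

On a further pair from this class, the difference at B3LYP-D3(BJ)/def2-TZVP can be put equal to the one at B3LYP-D3(BJ)/def2-SVP, a rule that is off by 0.8 kcal/mol or less eight times out of ten; the ranking is kept in 146 of 157 ranked pairs; for a single reaction energy the median shift is 1.0 kcal/mol, two times the difference's 0.4 kcal/mol or more; whether either level is right in itself, these counts do not say.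

The rule, applied to this pair, misses by 0.2 kcal/mol, within the 0.8 kcal/mol allowed; the call is too close at B3LYP-D3(BJ)/def2-SVP; at B3LYP-D3(BJ)/def2-TZVP the lower reaction energy belongs to the 2-fluorophenyl member.

How often such an estimate holds was counted on some computed cases of the class; for further cases it may hold less often.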